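Read from the structures, the step is `Clc1ccc([N:1]=[N+:2]=[N-:3])cc1.c1coc([C:5]#[CH:6])n1>>Clc1ccc(-[n:1]2[n:2][n:3][cH:6][c:5]2-c2ncco2)cc1`. On the azide, N1 carries a benzene ring with a chlorine at the ring position opposite, N2 is the central nitrogen and N3 the terminal one. On the alkyne, C5 carries a five-membered ring holding one oxygen and one nitrogen, attached through the ring carbon that stands between those two atoms, and C6 carries a hydrogen. Each end of the azide chain meets one end of the triple bond: N1-C5 forms and N3-C6 forms, so the chlorinated benzene ring and the five-membered ring come to stand on neighbouring atoms. The product holds a new five-membered ring of three nitrogens and two carbons. As drawn, from left to right, this step is a 1,3-dipolar cycloaddition of an azide to an alkyne.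

What is open is the figure to quote as the barrier of this step. How high does the saddle point stand, and what becomes of that figure when the kind of energy, the level or the medium is exchanged?

Here the level is ωB97M-V/def2-TZVP//B3LYP-D3(BJ)/def2-SVP in the gas phase, energies are told in electronic energy and a barrier is measured from the separated molecules, save where something else is named. On that footing the calculation gives the step an 18.2 kcal/mol barrier above the separated molecules, in electronic energy at ωB97M-V/def2-TZVP//B3LYP-D3(BJ)/def2-SVP in the gas phase. Vibrations enter next, and the step then has an 18.7 kcal/mol barrier above the separated molecules, in electronic energy with zero-point energy at ωB97M-V/def2-TZVP//B3LYP-D3(BJ)/def2-SVP in the gas phase. Beside these stands an 18.5 kcal/mol barrier above the separated molecules, in enthalpy at ωB97M-V/def2-TZVP//B3LYP-D3(BJ)/def2-SVP in the gas phase.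

What enters a rate expression is the activation quantity taken at a stated temperature and standard state, the difference between the saddle point and the starting molecules with all thermal terms counted.

The calculation places this step at a 30.8 kcal/mol barrier above the separated molecules, in free energy (harmonic, 1 atm) at ωB97M-V/def2-TZVP//B3LYP-D3(BJ)/def2-SVP in the gas phase. Exchanging the standard state gives a 28.9 kcal/mol barrier above the separated molecules, in free energy (harmonic, 1 M) at ωB97M-V/def2-TZVP//B3LYP-D3(BJ)/def2-SVP in the gas phase. A separate treatment of the low modes brings a 32.3 kcal/mol barrier above the separated molecules, in free energy (low modes after Grimme, 1 atm) at ωB97M-V/def2-TZVP//B3LYP-D3(BJ)/def2-SVP in the gas phase, and its counterpart for the other standard state is a 30.4 kcal/mol barrier above the separated molecules, in free energy (low modes after Grimme, 1 M) at ωB97M-V/def2-TZVP//B3LYP-D3(BJ)/def2-SVP in the gas phase. Seen as a shift, the barrier, counted from the separated molecules, rises by 12.2 kcal/mol when free energy (low modes after Grimme, 1 M) takes the place of electronic energy at B3LYP-D3(BJ)/def2-SVP in the gas phase.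

Now the geometries stay as they are and the method for the energy is exchanged. The barrier in electronic energy above the separated molecules in the gas phase, always with the saddle point and the minima on both sides as optimised at B3LYP-D3(BJ)/def2-SVP, comes to 12.2 kcal/mol at B3LYP-D3(BJ)/def2-SVP, 18.2 kcal/mol at M06-2X/6-311+G(d,p), 12.3 kcal/mol at PBE0-D3(BJ)/def2-SVP and 18.2 kcal/mol at ωB97M-V/def2-TZVP. Taking the alternatives one at a time, going from B3LYP-D3(BJ)/def2-SVP to M06-2X/6-311+G(d,p)//B3LYP-D3(BJ)/def2-SVP, in electronic energy in the gas phase, raises the barrier, counted from the separated molecules, by 6.0 kcal/mol. Next, going from B3LYP-D3(BJ)/def2-SVP to PBE0-D3(BJ)/def2-SVP//B3LYP-D3(BJ)/def2-SVP, in electronic energy in the gas phase, moves the barrier, counted from the separated molecules, by 0.1 kcal/mol: the two values count as about the same.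

The medium comes last. At B3LYP-D3(BJ)/def2-SVP, in electronic energy, a conductor-like polarizable continuum model of acetonitrile in place of the gas phase raises the barrier, counted from the separated molecules, by 1.9 kcal/mol. Alongside it, at B3LYP-D3(BJ)/def2-SVP, in electronic energy, the SMD (solvation model based on density) continuum model of acetonitrile in place of the gas phase moves the barrier, counted from the separated molecules, by 0.7 kcal/mol: the two values count as about the same. For the second solvent, at B3LYP-D3(BJ)/def2-SVP, in electronic energy, the SMD (solvation model based on density) continuum model of toluene in place of the gas phase moves the barrier, counted from the separated molecules, by 0.0 kcal/mol: the two values count as about the same.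

The step leads on to the product. The path shows a reaction energy of -62.5 kcal/mol between the minima at the two ends of the path, in electronic energy at B3LYP-D3(BJ)/def2-SVP in the gas phase. It also carries a reaction energy of -65.7 kcal/mol between the minima at the two ends of the path, in electronic energy at ωB97M-V/def2-TZVP//B3LYP-D3(BJ)/def2-SVP in the gas phase.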